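I look at the bonds that change in `COC(OC)[C:6]1=[C:8](C)[CH2:5][N:7]=[N:1][CH2:9]1>>COC(OC)[C:6]([C:8](C)=[CH2:5])=[CH2:9].[N:7]#[N:1]`: C5-N7 and C9-N1 break. C5-C8 rises to a double bond, and so does C6-C9. N1-N7 rises to a triple bond. C8-C6 drops to a single bond. The reactant is a six-membered ring with two nitrogen atoms side by side. C8 bears a methyl group and C6 bears the dimethoxymethyl group. As drawn, from left to right, this step is a retro-Diels-Alder loss of dinitrogen from a 3,6-dihydropyridazine to a diene.

How high is the barrier of this step? And which barrier do I mean, given that one saddle point can be quoted as several numbers? What does each kind of energy make of it? What does each level make of it?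

I fix my reference now. Energies are given in electronic energy at ωB97M-V/def2-TZVP//B3LYP-D3(BJ)/def2-SVP in the gas phase, unless something else is named, and a barrier is counted from the reactant at its lowest located minimum. I start from the bare electronic energy, and the calculation gives a barrier of 15.8 kcal/mol in electronic energy above the reactant at its lowest located minimum at ωB97M-V/def2-TZVP//B3LYP-D3(BJ)/def2-SVP in the gas phase.

I take the zero-point correction next and get a barrier of 14.0 kcal/mol in electronic energy with zero-point energy above the reactant at its lowest located minimum at ωB97M-V/def2-TZVP//B3LYP-D3(BJ)/def2-SVP in the gas phase. Going from electronic energy to electronic energy with zero-point energy at B3LYP-D3(BJ)/def2-SVP in the gas phase lowers the barrier, counted from the reactant at its lowest located minimum, by 1.8 kcal/mol. Enthalpy is the next kind, and I get a barrier of 14.1 kcal/mol in enthalpy above the reactant at its lowest located minimum at ωB97M-V/def2-TZVP//B3LYP-D3(BJ)/def2-SVP in the gas phase. Going from electronic energy to enthalpy at B3LYP-D3(BJ)/def2-SVP in the gas phase lowers the barrier, counted from the reactant at its lowest located minimum, by 1.7 kcal/mol.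

The free energy of activation is the free-energy difference between the transition state and the reactant, the quantity that enters the rate constant. The harmonic treatment gives a barrier of 14.4 kcal/mol in free energy (harmonic, 1 atm) above the reactant at its lowest located minimum at ωB97M-V/def2-TZVP//B3LYP-D3(BJ)/def2-SVP in the gas phase. Switching the treatment of the low modes, I get a barrier of 14.1 kcal/mol in free energy (low modes after Grimme, 1 atm) above the reactant at its lowest located minimum at ωB97M-V/def2-TZVP//B3LYP-D3(BJ)/def2-SVP in the gas phase. The standard state comes last. I change it and find a barrier of 14.4 kcal/mol in free energy (harmonic, 1 M) above the reactant at its lowest located minimum at ωB97M-V/def2-TZVP//B3LYP-D3(BJ)/def2-SVP in the gas phase. The low-mode treatment then brings a barrier of 14.1 kcal/mol in free energy (low modes after Grimme, 1 M) above the reactant at its lowest located minimum at ωB97M-V/def2-TZVP//B3LYP-D3(BJ)/def2-SVP in the gas phase.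

I keep the geometries and swap the level. The barrier in electronic energy above the reactant at its lowest located minimum in the gas phase, always with the saddle point and the minima on both sides as optimised at B3LYP-D3(BJ)/def2-SVP, comes to 12.3 kcal/mol at B3LYP-D3(BJ)/def2-SVP, 15.8 kcal/mol at PBE0-D3(BJ)/def2-TZVP, 17.1 kcal/mol at ωB97X-D/6-311+G(d,p) and 15.8 kcal/mol at ωB97M-V/def2-TZVP. I measure two of these against the level that made the geometries. In electronic energy in the gas phase, the change from B3LYP-D3(BJ)/def2-SVP to PBE0-D3(BJ)/def2-TZVP//B3LYP-D3(BJ)/def2-SVP raises the barrier, counted from the reactant at its lowest located minimum, by 3.5 kcal/mol. In electronic energy in the gas phase, the change from B3LYP-D3(BJ)/def2-SVP to ωB97X-D/6-311+G(d,p)//B3LYP-D3(BJ)/def2-SVP raises the barrier, counted from the reactant at its lowest located minimum, by 4.8 kcal/mol.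

Where does the step lead? I note a reaction energy in electronic energy between the minima at the two ends of the path at B3LYP-D3(BJ)/def2-SVP in the gas phase that comes to -31.5 kcal/mol. I close on a reaction energy in electronic energy between the minima at the two ends of the path at ωB97M-V/def2-TZVP//B3LYP-D3(BJ)/def2-SVP in the gas phase that comes to -36.3 kcal/mol.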